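The bonds to be made and broken are read from the drawn step, `C/[N:7]=[CH:1]/[CH-:2][N+:4]#[C:8]c1ccncc1>>C[n:7]1[cH:1][cH:2][n:4][c:8]1-c1ccncc1`. As drawn, from left to right, this step is a ring closure of a C-imidoyl nitrile ylide to an imidazole. C8-N7 forms and closes the ring, and no bond breaks as drawn. The reactant is an open chain of five atoms running from N7 through C1, C2 and N4 to C8, with a double bond between N7 and C1, single bonds from C1 to C2 and from C2 to N4, and a triple bond between N4 and C8. It carries a formal negative charge on C2 and a formal positive charge on N4. The product is a neutral five-membered ring made of those same atoms. In a drawing of that ring with localised bonds, C1-N7 drops to a single bond, C2-C1 rises to a double bond, and C8-N4 is a double bond. N7 bears a methyl group. C8 bears a pyridine ring, bound through the carbon opposite the pyridine nitrogen, and in the product C8 stands between N7 and N4. C1 and C2 each bear one hydrogen, and N4 bears no substituent. One level serves throughout, B3LYP-D3(BJ)/def2-SVP, and the energies are electronic; nothing was optimised in a solvent model: the gas-phase geometries are kept, and the energy in such a model is computed on them as they are; every barrier is taken from the reactant at its lowest located minimum. This step has a barrier of 1.5 kcal/mol in the gas phase and one of 2.2 kcal/mol in a conductor-like polarizable continuum model of acetonitrile, a shift of +0.7 kcal/mol with the change of medium. Among the steps counted for the class, 77 in all, the median of the shifts is +0.9 kcal/mol, and +0.5 kcal/mol to +1.3 kcal/mol is the span of eight in ten; this step belongs to those counted and lies within that span. When a further step of the class is taken up, add 0.9 kcal/mol to its barrier in the gas phase to estimate the one in the conductor-like model of acetonitrile; the margin that goes with the estimate is 0.4 kcal/mol, the farthest that the span runs from its median; the margin takes up the spread of the shift: how near a continuum model comes to a real solvent is another matter. This step's barrier by the rule is 1.5 kcal/mol plus 0.9 kcal/mol, which is 2.4 kcal/mol, beside 2.2 kcal/mol computed in the conductor-like model of acetonitrile; the two lie 0.2 kcal/mol apart, inside the margin; without the 0.9 kcal/mol of the rule the gap is 0.7 kcal/mol.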